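Isobutyl member: `CC(C)CC[CH2:3][c:8]1[n:7][o:5][c:1](=O)[o:6]1>>CC(C)CC[CH2:3][N:7]=[C:8]=[O:6].O=[C:1]=[O:5]`

Cyclobutyl member: `O=[c:1]1[o:5][n:7][c:8]([CH2:3]CC2CCC2)[o:6]1>>O=[C:1]=[O:5].C1CC(C[CH2:3][N:7]=[C:8]=[O:6])C1`

As drawn, from left to right, either reaction is a loss of carbon dioxide from a dioxazolone to an isocyanate (the Lossen type).

Same in both: the reactant is a five-membered dioxazolone ring with a saturated side chain. Going round the ring by labels: C8, N7, O5, C1, O6, then back to C8. C1 is the carbonyl carbon, double-bonded to an unlabelled oxygen outside the ring. C8 carries the chain through its methylene carbon C3. The bond changes are shared, so I write them once. One bond forms, C3-N7, and three break: C3-C8, N7-O5 and C1-O6. C3 sits on C8 in the reactant and on N7 in the product. C8-O6 gains double-bond character, and O5-C1 rises to a double bond. The products are carbon dioxide, built from C1, O5 and the carbonyl oxygen, and an isocyanate with N7 double-bonded to C8 and C8 double-bonded to O6, the chain staying on C3.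

Now the one change. C3 is bonded to an unlabelled methylene, and that methylene carries the varied group. The isobutyl member has an isobutyl group there, attached through its own methylene and branching at the next carbon into two methyl groups. The cyclobutyl member has a cyclobutyl group there, a four-membered carbon ring attached through a ring carbon. One methylene separates the varied group from C3, the reacting atom on the chain.

The barriers are given in electronic energy, in the gas phase; which barrier is the lower is said only for gaps over 1.0 kcal/mol; either member's barrier starts from the reactant at its lowest located minimum; both levels use one set of geometries, optimised at B3LYP-D3(BJ)/def2-SVP.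

At B3LYP-D3(BJ)/def2-SVP one finds a barrier of 38.3 kcal/mol for the isobutyl member and of 39.8 kcal/mol for the cyclobutyl member; the isobutyl member's is the lower by 1.5 kcal/mol.

The barriers at ωB97M-V/def2-TZVP are 42.0 kcal/mol for the isobutyl member and 42.9 kcal/mol for the cyclobutyl member; the gap, 0.9 kcal/mol, is too close to call.

Going from B3LYP-D3(BJ)/def2-SVP to ωB97M-V/def2-TZVP, the barrier of the isobutyl member moves by +3.7 kcal/mol, that of the cyclobutyl member by +3.1 kcal/mol; the cyclobutyl member's barrier less the isobutyl member's makes a gap of +1.5 kcal/mol before the change and of +0.9 kcal/mol after, a move of 0.6 kcal/mol.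

For the 269 pairs counted in this class, which 190 reactions make up, the sizes of the moves have these medians: 3.3 kcal/mol for a barrier, 0.3 kcal/mol for a gap; for eight of ten gaps the move is 0.7 kcal/mol or less; where the gap is called at B3LYP-D3(BJ)/def2-SVP, in 63 pairs, the order holds at ωB97M-V/def2-TZVP in 34, turns in 1 and is too close to call in 28; the class's count takes in this pair too.

Should a further pair of this class come up, the gap at ωB97M-V/def2-TZVP is usually found within 0.7 kcal/mol of the gap at B3LYP-D3(BJ)/def2-SVP; a barrier by itself moves by 3.3 kcal/mol in the median, at least twice as far as a gap (0.3 kcal/mol); how true either level is lies outside these numbers.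

For this pair the gap's move is 0.6 kcal/mol: within the 0.7 kcal/mol that covers eight cases of ten; the isobutyl member has the lower barrier at B3LYP-D3(BJ)/def2-SVP; at ωB97M-V/def2-TZVP the two are too close to call.

How often such an estimate holds was counted on some computed cases of the class; for further cases it may hold less often.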